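`[CH:3]#[N+:5][CH2-:6].CC(=O)N(C)[C:8](C)=[CH2:2]`

C8 carries two groups, a methyl group and an amide nitrogen, and that nitrogen bears a methyl group and an acetyl group of its own. The double-bond partner of C8 is C2, a methylene end with two hydrogens. Together these atoms make up the second molecule, `CC(=O)N(C)[C:8](C)=[CH2:2]`. The other molecule, `[CH:3]#[N+:5][CH2-:6]`, is a chain of three heavy atoms with hydrogen as its sole substituent. Its end atom C3 bears one hydrogen and is joined by a triple bond to N5, which has a positive formal charge. N5 is joined by a single bond to C6, a methylene carbon with a negative formal charge. The two molecules combine as `[CH:3]#[N+:5][CH2-:6].CC(=O)N(C)[C:8](C)=[CH2:2]>>CC(=O)N(C)[C@:8]1(C)[CH:3]=[N:5][CH2:6][CH2:2]1`. The end atoms of the chain meet the two carbons of the double bond: C3-C8 forms between the hydrogen-bearing end and the substituted carbon, and in the same step C6-C2 forms between the two methylene carbons. C8-C2 drops to a single bond. The link between C3 and N5 is drawn as a double bond in the product, and both formal charges are gone. The product `CC(=O)N(C)[C@:8]1(C)[CH:3]=[N:5][CH2:6][CH2:2]1` contains a five-membered ring, a cyclic imine. The ring runs from C8 to C3, on to N5, C6 and C2, and back to C8. C3 keeps its one hydrogen, and C6 and C2 stand side by side in the ring as methylene groups. C8 is now a ring carbon with four different neighbours, drawn with a defined configuration. Its methyl group and the amide nitrogen, with that nitrogen's methyl and acetyl groups, stand on the ring at C8.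

For this reaction's class there is a card, counted over 36 reactions that we computed ourselves; as drawn, each is a 1,3-dipolar cycloaddition of a nitrile ylide to an alkene, and each has a path that joins its two ends; all of them are computed here along the path that bonds the substituted carbon of the alkene to the nitrile carbon of the dipole, and pair a nitrile ylide with a 1,1-disubstituted alkene or a monosubstituted alkene. A barrier counts from the separated molecules; all energies are electronic, at ωB97M-V/def2-TZVP//B3LYP-D3(BJ)/def2-SVP in the gas phase. The card's barriers have a median of 4.7 kcal/mol; eight of ten lie between 0.2 kcal/mol and 10.2 kcal/mol. The card's test on itself: each member is left out in turn and given the median of the others; the mean absolute error is 3.7 kcal/mol, and 22% of the estimates lie within two kcal/mol. Left out in its turn, this reaction is given 4.6 kcal/mol. The calculation gives a barrier of 10.6 kcal/mol. This barrier lies over the upper end of the span in which eight of ten of the card's barriers lie. At 6.0 kcal/mol too low, the estimate's miss is larger than the card's mean error of 3.7 kcal/mol. At the saddle point, C3-C8 measures 2.39 Å to 2.56 Å in eight of ten of the card's reactions, 2.48 Å by the card's estimate and 2.48 Å in the calculation; C6-C2 measures 2.36 Å to 2.51 Å in eight of ten of the card's reactions, 2.44 Å by the card's estimate and 2.36 Å in the calculation. The saddle point is early, judged by how far the bond changes have come.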